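`COC(=O)C[N+:5](=[CH2:7])[O-:8].CO/[CH:9]=[CH:4]/C#N`

You have two bonds to make in this reaction, C7-C9 and O8-C4: `COC(=O)C[N+:5](=[CH2:7])[O-:8].CO/[CH:9]=[CH:4]/C#N>>COC(=O)C[N:5]1[CH2:7][C@H:9](OC)[C@@H:4](C#N)[O:8]1`. The step drawn here, read from left to right, is a 1,3-dipolar cycloaddition of a nitrone to an alkene.

No bond has to break outright, but look at the two double bonds as drawn: C7-N5 drops to a single bond, and C9-C4 drops to a single bond too. What do you have on each side of the arrow? One partner is `COC(=O)C[N+:5](=[CH2:7])[O-:8]`. In it, N5 carries a formal positive charge and is doubly bonded to C7, a methylene end. N5 is singly bonded to O8, which carries a formal negative charge, and it also holds the chain with the ester group. The other partner is `CO/[CH:9]=[CH:4]/C#N`. There, C9 carries the methoxy group, C4 carries the cyano group, and the double bond joins the two. Now join C7 to C9 and O8 to C4, and a ring closes: `COC(=O)C[N:5]1[CH2:7][C@H:9](OC)[C@@H:4](C#N)[O:8]1`, with N5, C7, C9, C4 and O8 in a ring of five atoms. The methoxy group stays on C9, the cyano group stays on C4, and the ester chain stays on N5. The transition state we follow here is the exo one, taken with respect to the cyano group, and its reacting atoms form a ring of five.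

You need two conventions to follow the path. Bond orders are Wiberg bond orders in the IAO basis. The setting, unless another is named: electronic energy, B3LYP-D3(BJ)/def2-SVP, the gas phase, with a barrier measured from the complex of the two partners.

Keep your eye on the gap between C7 and C9 and the gap between O8 and C4. At 2% of the stretch of the path in which the bonds change, the electronic energy at B3LYP-D3(BJ)/def2-SVP in the gas phase is 12.1 kcal/mol above the complex of the two partners, with C7-C9 at 2.62 Å (bond order 0.06), O8-C4 at 2.65 Å (0.04).

Do C7-C9 and O8-C4 change together, or one after the other? Along the path C7-C9 changes before O8-C4. In figures, C7-C9 has made half of its change by 44% of the stretch of the path in which the bonds change, and O8-C4 has made half of its change by 64% of that stretch. The path runs in one stage.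

Where, then, does the transition state lie? The transition state comes at 44% of the stretch of the path in which the bonds change. Judged by how far the bond changes have come at the transition state, 39% on average (under 40% early, over 60% late), the transition state is early; the per cent of the stretch says where it lies on the way, which is another measure.

Which of the two new bonds has come further at that saddle point? C7-C9 is further along than O8-C4 at the transition state.

How high is the saddle point? The calculation gives a barrier that comes to 22.3 kcal/mol above the complex of the two partners, in electronic energy at B3LYP-D3(BJ)/def2-SVP in the gas phase, and beside it stands a barrier that comes to 26.1 kcal/mol above the complex of the two partners, in electronic energy at ωB97M-V/def2-TZVP//B3LYP-D3(BJ)/def2-SVP in the gas phase.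

Now look at C7-C9 and O8-C4 once more. At 49% of the stretch of the path in which the bonds change, the electronic energy at B3LYP-D3(BJ)/def2-SVP in the gas phase is 21.6 kcal/mol above the complex of the two partners, with C7-C9 at 1.89 Å (bond order 0.59), O8-C4 at 2.29 Å (0.32). The path goes on beyond the point at 49% of that stretch: the energy there is still 31.3 kcal/mol above the minimum at the product end of the path. For the step as a whole, you are left with a reaction energy of -9.7 kcal/mol between the minima at the two ends of the path, in electronic energy at B3LYP-D3(BJ)/def2-SVP in the gas phase.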